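How high is the barrier when an amino group on a pyrimidine ring attacks an alkyne held by gold? The step, from the starting complex to the ring-closed product, is this: `[Au+:4]<-1(<-[P:2](C)(C)c2ccccc2)<-[C:5](#[C:3]1c1c([NH2:1])nc(nc1)-c1cc(c(OCC(C)C)cc1)C#N)C>>[Au:4](<-[P:2](c1ccccc1)(C)C)[C:3]1c2c([NH2+:1][C:5]=1C)nc(nc2)-c1cc(C#N)c(OCC(C)C)cc1`

An arrow in the drawing shows a ligand atom that lends electrons to the metal, and neighbouring carbons with arrows are held side-on as one unit. What happens here is the closure of a five-membered ring by a neighbouring heteroatom on a gold-bound alkyne. In the starting complex Au4 carries dimethylphenylphosphine. The other ligand on Au4 is the alkyne C3-C5, with C3 bonded to the pyrimidine ring and C5 bearing a methyl group. The amino group N1 sits on the ring carbon next to the one that bears C3, and the pyrimidine also carries a phenyl ring with a cyano group and an isobutoxy group. This is one step of the cycle, from a complex treated as formed. As the drawing has it, C5-N1 forms while Au4-C5 breaks. Both geometries and energies stem from the neural network potential OrbMol v2. The whole carries a single positive charge in all, and the counterion was left out.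

The forecaster had the structures, the type of step, the method and a remark on the start, but no number. The forecaster reasoned that cationic Au4, gripping the alkyne side-on, drew electron density from it and left C5 electrophilic, while the metal had to slip toward C3 and end there as a vinyl gold bond. The forecaster judged that direction helped by C5 being the distal carbon, but reasoned that the closure was an endo mode: the forming ring had to contain both alkyne carbons, so the alkyne had to bend strongly before N1 could reach C5. N1 struck the forecaster as a poor nucleophile, its lone pair being spread into an electron-poor pyrimidine that the cyano-bearing aryl group weakened further. The forecaster also judged that attack cost that conjugation and built a fully charged ammonium-like centre, with no base at hand to stabilise it or remove a proton. The methyl on C5 added slight hindrance, though it also helped carry positive charge. Taken together, these factors pointed the forecaster to a fairly late saddle point and a substantial barrier, with the new bond from C5 to N1 well advanced and the metal largely slipped onto C3.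

The energies come first, then the atoms. OrbMol v2 imitates ωB97M-V/def2-TZVPD, and a small network taught at that level on like steps corrected its electronic energies. The electronic energies hold no zero-point energy. Gas-phase electronic energy is meant, measured from the starting form, if nothing else is said. The step passes through a saddle point 19.7 kcal/mol above the start in electronic energy. The barrier rests on one initial conformer. The guess for the barrier in electronic energy, 25.0 kcal/mol, was 5.3 kcal/mol too high. The end minus the start comes to 0.2 kcal/mol in electronic energy, and the two count as level. The same step carries a free energy barrier of 20.6 kcal/mol at 298 K and one atmosphere (low modes after Grimme). Thermal terms stem from the uncorrected potential. In free energy at 298 K, the end minus the start is 5.1 kcal/mol.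

C5-N1 passes from 2.25 Å at the top of the barrier to 1.52 Å in the final form. On C5-N1 in the transition state the forecaster named 1.85 Å, which is 0.40 Å too short. Au4-C5 moves from 2.25 Å in the starting form to 2.80 Å at the top of the barrier and to 3.07 Å in the final form. On Au4-C5 at the transition state the forecaster gave 2.85 Å, which is 0.05 Å too long. At the top of the barrier Au4-C3 is 2.11 Å; it is 2.35 Å in the starting form and 2.07 Å in the final form. C3-C5 passes from 1.23 Å in the starting form to 1.26 Å at the top of the barrier and to 1.34 Å in the final form. The angle Au4-C3-C5 goes from 70° through 110° at the top of the barrier to 128°. Au4-P2 is 2.30 Å in the starting form, 2.30 Å at the top of the barrier and 2.32 Å in the final form. The angle P2-Au4-C3 runs from 177° at the top of the barrier to 179° in the final form.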